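How high is the barrier for the step we have on the board today? We write it out in full: `c1(/C=C/C(O)=O)c2c(Oc3cc(O)c(cc3C=C2)O)c(OC[CH:1]=[CH2:7])[c:5]c1>>[CH2:7][C@@H:1]1COc2[c:5]1cc(/C=C/C(=O)O)c1C=Cc3c(Oc21)cc(O)c(O)c3`. Let us read the left side slowly. C5 is the radical carbon, a ring carbon with no hydrogen on it. One neighbour of C5 carries a hydrogen, and the other neighbour carries the ether oxygen of the allyl group. From that oxygen a methylene group leads to C1, and C1 is double-bonded to the terminal carbon C7. The ring carbon beyond the hydrogen-bearing neighbour holds an unsaturated acid side chain, and the other benzene ring of the tricyclic frame holds two hydroxyl groups.

Now the right side. C1-C5 forms, C7-C1 drops to a single bond, and nothing is drawn as breaking. C7 carries the open valence on the right, as a methylene radical hanging off the new ring. As drawn, the step is an attack of an aryl radical on an allyl group that closes a five-membered ring.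

What do we ask of the transition state? How far apart are C1 and C5 there? How much has the double bond between C7 and C1 stretched? The computation finds C1-C5 at 2.32 Å in the transition structure, alongside C7-C1 measuring 1.34 Å at the saddle point. Beside these we put C7-C1 measuring 1.32 Å at the start of the path and C7-C1 measuring 1.48 Å at the path's end. The new ring comes with C1-C5 measuring 1.52 Å at the product end of the path.

So how high is the climb? For the energies, the zero is the reactant-side minimum, in gas-phase free energy (298 K and 1 atm, Grimme's treatment of low modes). The source of both geometries and energies is a neural network potential, OrbMol v2. This ring closure has a barrier of 2.6 kcal/mol. And where does the step finish? Here we arrive at a -32.8 kcal/mol reaction energy from start to end of the path. A single starting conformer stands behind the barrier. The potential approximates ωB97M-V in def2-TZVPD.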